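`C[C@H:5]1[CH:8]=[C:3](C(F)F)[CH2:9][S:6]1(=O)=O>>C/[CH:5]=[CH:8]/[C:3](C(F)F)=[CH2:9].O=[S:6]=O`

`CC(=O)OC[C:3]1=[CH:8][C@H:5](C)[S:6](=O)(=O)[CH2:9]1>>CC(=O)OC[C:3](/[CH:8]=[CH:5]/C)=[CH2:9].O=[S:6]=O`

The two reactions shown share their class: either one, taken from left to right as drawn, is a cheletropic loss of sulfur dioxide from a 3-sulfolene to a diene.

In both reactions the left-hand side is one molecule, a five-membered ring of S6, C5, C8, C3 and C9, with a methyl group on C5 and two oxygen atoms on S6. The right-hand side of each holds two molecules: an open-chain diene with the carbon sequence C5, C8, C3, C9, and sulfur dioxide, which contains S6. Two bonds break, C5-S6 and C9-S6, and the ring is gone. The C5-C8 bond rises to a double bond, and so does the C3-C9 bond. The C8-C3 bond, double on the left-hand side, drops to a single bond. The one group that is changed stands on C3: a difluoromethyl group in the difluoromethyl member, an acetoxymethyl group in the acetoxymethyl member, where a methylene carbon links C3 to the oxygen of the acetate. On the left-hand side C3 is a ring atom that has no bond to S6; C9 lies between them. On the right-hand side C3 is an inner carbon of the diene, bonded to C8 and C9. On each side, then, the group is attached directly to an atom whose bonds change, and it stands next to neither C5 nor S6.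

Right-hand side less left-hand side, taken between the separate, relaxed molecules of the two sides: that is either member's reaction energy; structures are not part of the comparison: reactants and products are the gas-phase ones in both media; the reaction energies compared are electronic ones, from the single level B3LYP-D3(BJ)/def2-SVP; which member has the lower, that is the more negative, reaction energy is said only for differences above 1.0 kcal/mol. Taken in the gas phase, the reaction energy is 7.9 kcal/mol in the difluoromethyl member's case and 8.8 kcal/mol in the acetoxymethyl member's; with a difference of 0.9 kcal/mol no lower member is named. In a conductor-like polarizable continuum model of acetonitrile the difluoromethyl member shows a reaction energy of 10.8 kcal/mol, the acetoxymethyl member one of 12.1 kcal/mol; the difference comes to 1.3 kcal/mol, and the lower value belongs to the difluoromethyl member. The difference, the acetoxymethyl member's reaction energy less the difluoromethyl member's, is itself a reaction energy: that of a formal exchange, the acetoxymethyl member's reaction run forwards and the difluoromethyl member's run backwards. As the medium changes, the difluoromethyl member's reaction energy shifts by +2.9 kcal/mol, the acetoxymethyl member's by +3.3 kcal/mol; the difference reads +0.9 kcal/mol in the gas phase and +1.3 kcal/mol in the conductor-like model of acetonitrile and so changes by 0.4 kcal/mol. From 285 reactions of this class 365 pairs were formed and counted: by size, reaction energies shift by 3.2 kcal/mol in the median and differences change by 0.5 kcal/mol; eight in ten differences change by no more than 0.9 kcal/mol; a lower member is named in the gas phase in 269 pairs; in the conductor-like model of acetonitrile that member stays lower in 258, gives way in none, and the call is too close in 11; this pair was itself counted. If a further pair from the class is to be judged, no correction is applied: the difference in the gas phase is taken over in the conductor-like model of acetonitrile, and eight times out of ten that misses by 0.9 kcal/mol or less; the lower member stays the lower in 258 of 269 pairs that can be ranked; the 0.5 kcal/mol of a difference compares with 3.2 kcal/mol for a reaction energy on its own: at least double; the counts compare one setting with the other and give no verdict on the continuum model. In this pair the difference changes by 0.4 kcal/mol, within the rule's 0.9 kcal/mol; and a ranking is possible in the conductor-like model of acetonitrile (the difluoromethyl member lower) but not in the gas phase.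

How often such an estimate holds was counted on some computed cases of the class; for further cases it may hold less often.

With the geometries unchanged, a better level, ωB97M-V/def2-TZVP, gives gas-phase reaction energies of +16.7 kcal/mol for the difluoromethyl member and +17.7 kcal/mol for the acetoxymethyl member.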